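`CO[C:5]1=[CH:8][C@@H:9]2[C:3](=O)[O:6][C@H:4]1[C:1](C)=[C:2]2OC`

Start with what hangs on the bicyclic lactone. C9 and C4 are the two bridgehead carbons. C9 carries the carbonyl carbon C3 and C4 carries the ring oxygen O6, so the lactone bridge runs from C9 through C3 and O6 to C4. Next to C4 sit C5, which bears a methoxy group, and C1, which bears a methyl group. Next to C9 sit C8, which bears a hydrogen, and C2, which bears the second methoxy group. The two ring double bonds are C8-C5 and C2-C1.

As drawn, the reaction is `CO[C:5]1=[CH:8][C@@H:9]2[C:3](=O)[O:6][C@H:4]1[C:1](C)=[C:2]2OC>>CO[c:5]1[cH:8][cH:9][c:2](OC)[c:1](C)[cH:4]1.O=[C:3]=[O:6]`.

As drawn, from left to right, this step is a retro-Diels-Alder loss of carbon dioxide from the bicyclic adduct of a 2-pyrone and an alkyne.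

Two bonds break, C9-C3 and C4-O6, and C3 leaves with O6 and its carbonyl oxygen as carbon dioxide. The six-membered carbon ring that stays behind ends up as the aromatic ring of the product.

From these structures one would expect both bridge bonds to go in a single event with one transition state, in one stage. The forecaster reasoned that a large driving force would keep the transition state from being late. It reasoned that both bridge bonds would need some stretching, so it concluded that the transition state would be central. The forecaster thought C4-O6 the weaker of the two bonds. It expected the methoxy groups nearby to stabilise positive character growing at C4, which is probably mistaken for the one on C5, as only the one on C2 is placed to donate to C4 by resonance. It expected no such push at C9-C3, so it concluded that C4-O6 would change before C9-C3. The forecaster reasoned that the forming aromatic ring and the two methoxy groups would ease the barrier.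

Now to the calculation. For the numbers, energies are given in electronic energy at B3LYP-D3(BJ)/def2-SVP in the gas phase, unless something else is named, and a barrier is counted from the minimum at the reactant end of the path. Bond orders are Wiberg bond orders in the IAO basis and charges are IAO charges.

How many stages does the path run through? The blind forecast that the path would run in one stage holds: the path runs in one stage.

Where does the transition state lie? The transition state lies at 32% of the stretch of the path in which the bonds change. The blind forecast that the transition state would be central does not hold: judged by how far the bond changes have come at the transition state, 35% on average (under 40% early, over 60% late), the transition state is early; the per cent of the stretch says where it lies on the way, which is another measure.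

The two bonds to look at there are C9-C3 and C4-O6: 32% into the stretch of the path in which the bonds change, the electronic energy at B3LYP-D3(BJ)/def2-SVP in the gas phase stands at 12.6 kcal/mol above the minimum at the reactant end of the path; C9-C3 is 1.67 Å long (bond order 0.74), C4-O6 is 1.94 Å long (0.44). At the summit, the calculation gives a 17.1 kcal/mol barrier in electronic energy above the minimum at the reactant end of the path at ωB97M-V/def2-TZVP//B3LYP-D3(BJ)/def2-SVP in the gas phase. Beside it stands a 12.6 kcal/mol barrier in electronic energy above the minimum at the reactant end of the path at B3LYP-D3(BJ)/def2-SVP in the gas phase. The blind forecast of 27.0 kcal/mol for the barrier in electronic energy above the minimum at the reactant end of the path at B3LYP-D3(BJ)/def2-SVP in the gas phase was 14.4 kcal/mol too high.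

Do the two bridge bonds change together or one after the other? The blind forecast that C4-O6 would change before C9-C3 along the path holds: along the path C4-O6 changes before C9-C3. Each bond has its own mark on the stretch. C4-O6 is half changed at 32% of the stretch of the path in which the bonds change, and C9-C3 is half changed at 56% of that stretch.

Then C9-C3 and C4-O6 are worth a second look: 73% into the stretch of the path in which the bonds change, the electronic energy at B3LYP-D3(BJ)/def2-SVP in the gas phase stands at 7.2 kcal/mol below the minimum at the reactant end of the path; C9-C3 is 2.06 Å long (bond order 0.26), C4-O6 is 2.30 Å long (0.06).

The point at 73% of that stretch is not the path's end: its energy stands 44.1 kcal/mol above the minimum at the product end of the path. The step comes out at a -51.3 kcal/mol reaction energy in electronic energy between the minima at the two ends of the path at B3LYP-D3(BJ)/def2-SVP in the gas phase.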